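Start with the bonds to be made and broken in `O=[C:5](O)[CH2:4][C:8](C(O)O)=[O:3]>>O=[C:5](O)[O:3][C:8](C(O)O)=[CH2:4]`. C5-O3 forms. C4-C5 breaks. By its class are meant the steps of two public data sets, computed anew, that share its pattern of bonds formed, broken and changed in order between the same elements.

The reactant is a beta-keto acid on a chain of four carbons. C5 is the carbon of the carboxylic acid group: it carries a carbonyl oxygen and a hydroxyl group, and its link to the chain runs to C4. C4 is a plain methylene carbon with two hydrogens, standing between C5 and C8. C8 is the ketone carbon: it is double-bonded to O3, and its remaining bond goes to the end carbon of the chain, which bears two hydroxyl groups and one hydrogen. That end carbon and its hydroxyl groups stay outside the reacting atoms.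

The whole acid carbon changes partners: C5 comes off the methylene carbon and goes onto the ketone oxygen. One bond forms and one breaks, and two others change in order: C8-O3 drops to a single bond, and C4-C8 rises to a double bond. Every hydrogen stays on the atom that bears it in the reactant.

What is new in the product is a carbonate half-ester on an alkene: C5 now bears three oxygens, one of them O3, which bridges it to C8, and C4 is a methylene end doubly bonded to C8. At the saddle point, C4, C5, O3 and C8 form a ring of four atoms.

On geometries from B3LYP-D3(BJ)/def2-SVP throughout: electronic energies in the gas phase, with barriers from the minimum at the reactant end of the path. 67.2 kcal/mol at B3LYP/def2-SVP, 66.9 kcal/mol at B3LYP-D3(BJ)/def2-SVP: this step's barrier moves by -0.3 kcal/mol between the two. Of its class 241 steps are computed alike: for them that move has a median of +0.3 kcal/mol, and eight of ten lie between -0.4 kcal/mol and +0.7 kcal/mol: this step lies inside that span. Between B3LYP/def2-SVP and B3LYP-D3(BJ)/def2-SVP the class's median move is small, +0.3 kcal/mol: on a next step of this class computed alike it is the allowance that counts: 0.7 kcal/mol around the barrier at B3LYP/def2-SVP with the median added, as in eight of ten or more of these steps. On this step itself 67.2 kcal/mol with the median added gives 67.5 kcal/mol, 0.6 kcal/mol from the 66.9 kcal/mol at B3LYP-D3(BJ)/def2-SVP: within that allowance; taken as it is, the barrier at B3LYP/def2-SVP misses that at B3LYP-D3(BJ)/def2-SVP by 0.3 kcal/mol; this step is one of the 241 steps counted.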